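`C[S@:7](=[O:4])[C@@:8](C)(c1ccc(F)cc1)[CH3:3]`

Let us begin with the bonds that have to be made and broken, H3-O4, H3-C3 and C8-S7, and you can read them off the reaction as drawn: `C[S@:7](=[O:4])[C@@:8](C)(c1ccc(F)cc1)[CH3:3]>>C[S:7][OH:4].C[C:8](c1ccc(F)cc1)=[CH2:3]`. As drawn, from left to right, this step is a sulfoxide syn elimination.

What are you looking at on the left? It is one molecule, a sulfoxide. Its sulfur, S7, carries a methyl group, the oxygen O4 through a drawn double bond, and the carbon C8, and the drawing marks S7 as a stereocentre. What sits on C8? You find S7, C3, a further methyl group, and a phenyl ring with fluorine para to C8. So C8 carries no hydrogen at all. C3 is a methyl carbon, and H3 is one of its three hydrogens.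

Now trace the chain O4, S7, C8, C3. Notice that its two ends, O4 and C3, are not bonded to each other in the reactant. Where does H3 end up? H3-C3 breaks and H3-O4 forms, so this hydrogen passes from carbon to oxygen. C8-S7 breaks as well, so one molecule becomes two. That makes two bonds that break and one that forms, and C3-C8 rises to a double bond while S7-O4 drops to a single bond.

What do you have on the right? In methanesulfenic acid, S7 bears its methyl group and O4, and O4 now bears the former H3. The other molecule is an alkene: C3 is a terminal methylene carbon, and C8 carries its methyl group and the fluorinated ring.

Gas phase, electronic energies, barriers from the reactant at its lowest located minimum; the geometries come from B3LYP-D3(BJ)/def2-SVP. This step's barrier is 19.8 kcal/mol at B3LYP-D3(BJ)/def2-SVP and 25.8 kcal/mol at B3LYP-D3(BJ)/def2-TZVP: it moves by +6.0 kcal/mol. Eight of ten of the 48 steps of its class computed alike show a move between +5.8 kcal/mol and +7.3 kcal/mol, with a median of +6.5 kcal/mol: this step lies inside that span. What to allow for on a next step of this class computed alike: 0.8 kcal/mol around the barrier at B3LYP-D3(BJ)/def2-SVP with the class's median added, as in eight of ten or more of these steps. This step's own sum, 26.3 kcal/mol, misses its barrier at B3LYP-D3(BJ)/def2-TZVP by 0.5 kcal/mol: within the allowance; taken as it is, the barrier at B3LYP-D3(BJ)/def2-SVP misses that at B3LYP-D3(BJ)/def2-TZVP by 6.0 kcal/mol; this step is itself among the 48 steps counted. With the geometries unchanged, a better level, ωB97M-V/def2-TZVP, gives this step a barrier of 34.3 kcal/mol.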